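One bond has to be made and two have to be broken in `CC(C)=[CH:4][C:9](=[O:5])[NH:6]O>>[O+:5]#[C-:9].CC(C)=[CH:4][NH:6]O`. N6-C4 forms. C9-C4 breaks. N6-C9 breaks. Its class: steps of two public data sets, computed anew, in which bonds between the same elements form, break and change their order in the same pattern. The reactant is a hydroxamic acid, an open chain with no ring, and every atom in it is drawn uncharged. Four atoms carry labels: C4, C9, O5 and N6. The carbonyl carbon C9 has three neighbours: the doubly bonded oxygen O5, the alkene carbon C4 and the nitrogen N6. C4 bears one hydrogen and is doubly bonded to a carbon that carries two methyl groups. N6 bears one hydrogen and a hydroxyl group. The hydroxyl oxygen and the two methyl carbons carry no labels, and no bond to them stands among those that change. One molecule stands on the left of the arrow and two on the right, and the equation holds no partner or added reagent. C9 and O5 end up as carbon monoxide, in which C9-O5 rises to a triple bond, drawn with a formal positive charge on O5 and a formal negative charge on C9. The second product is a hydroxylamine: the new N6-C4 bond places the nitrogen, with its hydrogen and hydroxyl group, directly on the alkene carbon C4. The carbon-carbon double bond at C4 is drawn on both sides of the arrow, and neither product contains a ring. At the saddle point, C4, C9 and N6 form a three-membered ring, and C9-O5 lies outside it. Both barriers are electronic energies in the gas phase, counted from the minimum at the reactant end of the path, on geometries from B3LYP-D3(BJ)/def2-SVP. Between B3LYP/def2-SVP and B3LYP-D3(BJ)/def2-SVP this step's barrier moves by -1.1 kcal/mol: from 92.9 kcal/mol to 91.8 kcal/mol. The class's own record, 58 steps computed alike: a median move of -0.6 kcal/mol, eight of ten from -1.3 kcal/mol to -0.1 kcal/mol: this step lies inside that span. What to allow for on a next step of this class computed alike: 0.7 kcal/mol around the barrier at B3LYP/def2-SVP with the class's median added, as in eight of ten or more of these steps. This step's own sum, 92.3 kcal/mol, misses its barrier at B3LYP-D3(BJ)/def2-SVP by 0.5 kcal/mol: within the allowance; taken as it is, the barrier at B3LYP/def2-SVP misses that at B3LYP-D3(BJ)/def2-SVP by 1.1 kcal/mol; this step is one of the 58 steps counted.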